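`C[C@H:9]1[CH:8]=[C:3](Oc2ccccc2)[O:5]1`

A methyl group on C9 and a phenoxy group on C3 are the substituents at the reacting atoms of the step `C[C@H:9]1[CH:8]=[C:3](Oc2ccccc2)[O:5]1>>C/[CH:9]=[CH:8]/[C:3](Oc1ccccc1)=[O:5]`. The step drawn here, read from left to right, is a four-electron ring opening of a 2H-oxete. The reactant is a four-membered ring of O5, C3, C8 and C9. C9 is the saturated ring carbon and a stereocentre as drawn: it bears the methyl group and one hydrogen, and it is bonded to O5 and C8. C8 bears one hydrogen and is joined to C3 by the double bond of the ring. C3, the other end of that double bond, carries two oxygens: the ring oxygen O5 and the oxygen of the phenoxy group, through which the phenyl ring is attached. O5 is bonded to C3 and C9 by single bonds. The methyl group and the phenoxy group stand outside the ring, and none of their bonds is among those that change. Four bonds change, all of them bonds of the ring. O5-C9 breaks, and the ring opens to a chain. O5-C3 rises to a double bond, and C3 is now the carbonyl carbon of a phenyl ester, with the phenoxy group still in place. C3-C8 drops to a single bond. C8-C9 rises to a double bond, drawn as the E isomer, and C9 is now an alkene carbon that bears the methyl group and one hydrogen, with its stereocentre gone. Geometries from B3LYP-D3(BJ)/def2-SVP; on them electronic energies in the gas phase, barriers from the reactant at its lowest located minimum. Between B3LYP/def2-SVP and B3LYP-D3(BJ)/def2-SVP this step's barrier moves by 0.0 kcal/mol: from 17.5 kcal/mol to 17.5 kcal/mol. The 206 steps of its class computed alike show -0.5 kcal/mol in the median for that change, eight of ten between -0.9 kcal/mol and 0.0 kcal/mol: this step lies at the upper edge of that span. A small median move, -0.5 kcal/mol: on a next step of this class computed alike allow for 0.5 kcal/mol around the barrier at B3LYP/def2-SVP with the median added: so near the sum came to the barrier at B3LYP-D3(BJ)/def2-SVP in eight of ten or more of these steps. This step's own sum, 17.0 kcal/mol, misses its barrier at B3LYP-D3(BJ)/def2-SVP by 0.5 kcal/mol: within the allowance.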